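Take the step as it is drawn: `FC(F)(F)/[N:7]=[CH:9]/[CH:6]=[N+:8]=[N-:4]>>FC(F)(F)[n:7]1[n:4][n:8][cH:6][cH:9]1`. The step drawn here, read from left to right, is a ring closure of an alpha-diazoimine to a 1,2,3-triazole. Which bonds have to be made and broken? You make one, N7-N4, and you break none. What else changes in the drawing? N7-C9 and C6-N8 each drop to a single bond, and C9-C6 rises to a double bond. What do you start from? The reactant is an open chain that runs N7, C9, C6, N8, N4. N7 is the imine nitrogen and bears the trifluoromethyl group, while C9 and C6 carry one hydrogen each. N8 has a formal positive charge, and N4, the end of the chain, has a formal negative charge. And what do you end with? The product is the triazole, a five-membered ring of three nitrogens and two carbons, drawn with no formal charges. In this ring, N4 has two neighbours, N7 and N8. By reaction energy is meant the difference between the reactant and the product, each at its lowest located minimum; one set of geometries, optimised at B3LYP-D3(BJ)/def2-SVP, serves both levels; electronic energies in the gas phase are used throughout. The reaction energy of this step is -8.8 kcal/mol at B3LYP-D3(BJ)/def2-SVP, -5.7 kcal/mol at B3LYP-D3(BJ)/def2-TZVP: the reaction energy shifts by +3.1 kcal/mol. In this class, with 92 steps counted, the median shift is +2.3 kcal/mol and eight of ten fall between +1.9 kcal/mol and +2.8 kcal/mol; this step, one of those counted, lies over that span. On a further step of the class, its reaction energy at B3LYP-D3(BJ)/def2-SVP plus 2.3 kcal/mol stands for the one at B3LYP-D3(BJ)/def2-TZVP, usually to within 0.5 kcal/mol, that span's farthest reach from its median; it is the shift's spread that the margin measures: how near either level comes to the true value is another matter. This step by the rule: -8.8 kcal/mol plus 2.3 kcal/mol comes to -6.5 kcal/mol, against -5.7 kcal/mol at B3LYP-D3(BJ)/def2-TZVP, 0.8 kcal/mol away, outside the margin.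

How often such an estimate holds was counted on some computed cases of the class; for further cases it may hold less often.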